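The forecaster thought first of one strong new bond when it saw this drawing: `c1cn(-c2cc(ccc2OC)/C(=C\C#N)[c:4]2ccc([c:7](OCC)[cH:6]2)OC)cc1.[CH3:2]>>C(O[C:7]1[C@@H:6]([CH3:2])[C:4](=CC=C1OC)/C(c1cc(-n2cccc2)c(cc1)OC)=C/C#N)C`. The change drawn is an addition of a small carbon radical to a ring carbon of a six-membered aromatic ring.

I read the drawing before anything else. One bond forms: C6-C2. C6 carries a hydrogen and sits between C7 and C4. C7 bears the ethoxy group. C4 bears the alkenyl chain. In the product as drawn, C7-C6 and C6-C4 each drop to a single bond, and the unpaired electron is drawn on C7. That much I can commit to.

Now the forecast. The forecaster reasoned that the new bond should make the step exothermic even with the aromatic ring given up. It pictured an early transition state. C2 should stand far from C6 there. The forecaster reasoned that spin would spread over C7, C4 and the ring carbon para to C6. Spin at C4 should reach into the cyanovinyl unit and, the forecaster mistakenly thought, the second aryl ring, which is in fact cross-conjugated and out of that spin's reach. The forecaster assumed that a small, nearly neutral methyl radical would feel only modest electronic effects. The conjugating alkenyl group should lower the barrier somewhat compared with plain benzene. Groups beside C6 should hinder attack only mildly, since C6 bears just hydrogen. The forecaster reasoned that joining two species into one should add an entropy cost on top of the electronic barrier. New soft modes should offset part of that cost. The forecaster expected the forming bond to be longer than a normal single bond at the transition state. It reasoned that a stabilised adduct would stretch that bond a little further by making the transition state earlier.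

Now I need energies. Here values are gas-phase free energy (low modes treated after Grimme, 298 K, 1 atm), counted from the separated molecules. OrbMol v2 (a neural network potential) provided coordinates and energies.

I take the two sides of the step. Between them I write down a reaction energy of -3.9 kcal/mol between the separate, relaxed molecules of the two sides. Next, the climb. The calculation arrives at a barrier that comes to 17.7 kcal/mol. The blind forecast of 15.5 kcal/mol for the barrier came out 2.2 kcal/mol too low. The barrier belongs to a single initial conformer.

Now the geometry, one bond at a time. On the ethoxy side of the attacked carbon I note C7-C6 measuring 1.38 Å at the path's start, C7-C6 measuring 1.40 Å at the saddle and C7-C6 measuring 1.50 Å at the product end of the path. On the alkenyl side I note C6-C4 at 1.40 Å at the reactant end of the path, C6-C4 measuring 1.43 Å at the saddle point and C6-C4 measuring 1.51 Å at the path's end.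

That leaves the new bond. The product carries C6-C2 measuring 1.55 Å at the product end. The saddle point carries C6-C2 at 2.19 Å in the transition state. The guess of 2.32 Å for C6-C2 proved 0.13 Å too long. The potential was fitted to ωB97M-V with def2-TZVPD. A correction fitted to DFT on like steps raised the energy of the separated reactants by four tenths of a kcal/mol.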